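Student: I have an azimine and an alkyne here. What becomes of them, and how high is the barrier on the way?

Tutor: Let us begin with the drawing: `COC(=O)[N-:5]/[N+:8](C)=[N:9]/C.C1CC1[C:7]#[CH:2]>>COC(=O)[N:5]1[N:8](C)[N:9](C)[CH:2]=[C:7]1C1CC1`. Take the azimine, the partner with three nitrogens in a row. N5 at one end carries the formal negative charge and the methoxycarbonyl group. N8 in the middle carries the formal positive charge and a methyl group, and it is drawn double to N9. N9 at the other end carries a methyl group of its own. Now the alkyne: C7 carries the cyclopropyl group, and C2 at the other end of the triple bond carries a hydrogen.

The step drawn here, read from left to right, is a 1,3-dipolar cycloaddition of an azimine to an alkyne.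

Compare the two sides of the arrow. N9-C2 forms and N5-C7 forms, so two new bonds join the partners, and N5, N8, N9, C2 and C7 make up a ring of five atoms. N9-N8 drops to a single bond. C2-C7 is drawn triple on the left and double on the right. The formal charges on N5 and N8 are gone on the right. N8 keeps its methyl group and sits between N5 and N9 in the ring. C7, with the cyclopropyl group, is bonded to N5, with the methoxycarbonyl group. C2, with its hydrogen, is bonded to N9, with its methyl group.

The drawing leaves open what the path looks like in energy and where on it the transition state stands, so we turn to the calculation. The path runs in one stage. Unless something else is named, an energy here is an electronic energy at B3LYP-D3(BJ)/def2-SVP in the gas phase, and a barrier is counted from the complex of the two partners. Charges are IAO charges and bond orders are Wiberg bond orders in the IAO basis.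

The atoms to watch are N9 and C2, and N5 and C7. At 3% of the stretch of the path in which the bonds change the electronic energy at B3LYP-D3(BJ)/def2-SVP in the gas phase is 10.7 kcal/mol above the complex of the two partners, with N9-C2 at 2.51 Å (bond order 0.07), N5-C7 at 2.68 Å (0.05).

Where does the transition state lie? The transition state lies at 39% of the stretch of the path in which the bonds change, and judged by how far the bond changes have come, the transition state is early.

How high does it stand? The climb comes out as a 17.5 kcal/mol barrier in electronic energy above the complex of the two partners at B3LYP-D3(BJ)/def2-SVP in the gas phase, and next to it stands a 21.0 kcal/mol barrier in electronic energy above the complex of the two partners at ωB97M-V/def2-TZVP//B3LYP-D3(BJ)/def2-SVP in the gas phase.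

The same four atoms, N9, C2, N5 and C7, are the ones to look at here. At 39% of the stretch of the path in which the bonds change the electronic energy at B3LYP-D3(BJ)/def2-SVP in the gas phase is 17.5 kcal/mol above the complex of the two partners, with N9-C2 at 2.07 Å (bond order 0.36), N5-C7 at 2.31 Å (0.25).

The point at 39% of that stretch is not the path's end: its energy stands 63.3 kcal/mol above the minimum at the product end of the path. The calculation gives a reaction energy in electronic energy between the minima at the two ends of the path at B3LYP-D3(BJ)/def2-SVP in the gas phase that comes to -45.8 kcal/mol.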